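I start with the drawing. The step is `Fc1cc(F)cc(-c2cn[c:7]([N:5]=[N+:6]=[N-:3])[n:4]c2)c1>>Fc1cc(F)cc(-c2cn[c:7]3[n:5][n:6][n:3][n:4]3c2)c1`. The central ring is six-membered and holds two nitrogens. C7 sits between them, and one of them is N4. The other carries no label. C7 bears the azide chain: N5 is bonded to C7, N6 stands in the middle, and N3 is the chain end. N6 carries a formal plus charge and N3 a formal minus charge. The ring carbon para to C7 bears a difluorophenyl group, with both fluorines meta to that link. That group stays as drawn on both sides.

As drawn, from left to right, this step is an azide-tetrazole ring closure.

I take the product side next. It has a new five-membered ring fused to the six-membered one. Its members are C7, N5, N6, N3 and N4. The product carries no formal charges. One bond forms: N4-N3. On the left, N4 has two neighbours, both in the six-membered ring. On the right, it has three: C7, N3 and a ring carbon. N3 goes from one neighbour, N6, to two, N6 and N4.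

Three things stay open, and I will take them in turn. The level is B3LYP-D3(BJ)/def2-SVP in the gas phase and the energies are given in electronic energy, unless something else is named; a barrier is counted from the minimum at the reactant end of the path. The bond orders are of Wiberg's kind, in the IAO basis and the charges are IAO charges.

Where does the transition state lie? The transition state comes at 49% of the stretch of the path in which the bonds change. I turn to N4 and N3 there: at 49% of the stretch of the path in which the bonds change the electronic energy at B3LYP-D3(BJ)/def2-SVP in the gas phase is 25.1 kcal/mol above the minimum at the reactant end of the path, with N4-N3 at 1.93 Å (bond order 0.48). Judged by how far the bond changes have come, the transition state is early. The path runs in one stage.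

How high is the climb? The calculation gives a barrier in electronic energy above the minimum at the reactant end of the path at B3LYP-D3(BJ)/def2-SVP in the gas phase that comes to 25.1 kcal/mol. Beside it stands a barrier in electronic energy above the minimum at the reactant end of the path at ωB97M-V/def2-TZVP//B3LYP-D3(BJ)/def2-SVP in the gas phase that comes to 24.3 kcal/mol.

Where does N4-N3 reach the middle of its change? N4-N3 is half changed at 59% of the stretch of the path in which the bonds change.

Then I look at the pair N4 and N3 once more: at 98% of the stretch of the path in which the bonds change the electronic energy at B3LYP-D3(BJ)/def2-SVP in the gas phase is 11.4 kcal/mol above the minimum at the reactant end of the path, with N4-N3 at 1.43 Å (bond order 1.11). At 98% of that stretch the path is not yet at its end: the energy there lies 4.5 kcal/mol above the minimum at the product end of the path. The step comes with a 6.9 kcal/mol reaction energy in electronic energy between the minima at the two ends of the path at B3LYP-D3(BJ)/def2-SVP in the gas phase.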